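The question is which bonds of this step change, between which labelled atoms, and where the step stands in its class. The reaction as drawn is `N#Cc1cccc(-[n:9]2[n:8][n:3][c:7](-c3ccccc3)[n:2]2)c1>>N#Cc1cccc([N-:9][N+:2]#[C:7]c2ccccc2)c1.[N:8]#[N:3]`. At the reacting atoms, N9 carries a phenyl ring with a cyano group meta to the point of attachment, C7 carries an unsubstituted phenyl group, and N8, N3 and N2 carry no substituent. As drawn, from left to right, this step is a loss of dinitrogen from a 2-substituted tetrazole to a nitrile imine.

The left side is one molecule, built on a five-membered ring of four nitrogen atoms and one carbon atom, linked in the order N9, N8, N3, C7, N2 and back to N9. The right side is two molecules. One is an open chain: the cyano-bearing aryl ring on N9, then N2, then C7, then the phenyl group. The other is dinitrogen, made of N8 and N3 alone. Two ring bonds break, C7-N3 and N9-N8, and those two bonds are what tied N8 and N3 to the rest of the ring. No new bond forms between atoms that were apart on the left. In the chain, C7-N2 is drawn as a triple bond, and N8-N3 is drawn as a triple bond in dinitrogen. N9 bears a formal negative charge and N2 a formal positive charge in the chain, while the ring on the left has no formal charges and dinitrogen is neutral. On the right, C7 has two neighbours, N2 and the ipso carbon of the phenyl group; on the left it has three, N3 among them. N9 has two neighbours on the right, N2 and its aryl ring.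

The comparison is of electronic energies in the gas phase; both levels are run on one set of geometries, from B3LYP-D3(BJ)/def2-SVP; a reaction energy is the difference between the separate, relaxed molecules of the two sides. This step's reaction energy is 14.3 kcal/mol at M06-2X/def2-TZVP and 19.7 kcal/mol at ωB97M-V/def2-TZVP; the shift is +5.4 kcal/mol. Within the class, over 274 counted steps, the median shift is +3.6 kcal/mol and eight of ten fall between +3.0 kcal/mol and +5.4 kcal/mol; this step, one of those counted, lies at the upper end of that span. With a further step of this class in hand, the estimate of the reaction energy at ωB97M-V/def2-TZVP is the value at M06-2X/def2-TZVP plus 3.6 kcal/mol; the margin is 1.8 kcal/mol (how far the span above reaches from its median); what the margin covers is the shift's spread among the counted steps, not the error of either level. For this step the rule yields 14.3 kcal/mol plus 3.6 kcal/mol, that is 17.9 kcal/mol, where ωB97M-V/def2-TZVP gives 19.7 kcal/mol, 1.8 kcal/mol away, inside the margin.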